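The bonds to be made and broken, read off the labels of `[CH2:5]=[CH2:2].[H]/N=[C:1](/N)[C:3](=O)CC>>[H]/N=[C:1](/N)[CH2:5][CH2:2][C:3](=O)CC`, are C2-C3 and C5-C1 on the making side and C3-C1 on the breaking side. What is called its class here: steps of two public data sets, computed anew, whose bonds form, break and change in order between the same elements and in the same pattern as this one's.

One partner is ethene, `[CH2:5]=[CH2:2]`: C2 and C5 are two methylene carbons joined by a double bond, and each carries two hydrogens and nothing else. The other partner, `[H]/N=[C:1](/N)[C:3](=O)CC`, is an open chain in which two carbons with different groups on them stand side by side. C1 is the carbon of an amidine group: it carries an imine nitrogen with its hydrogen, an amino group and C3. C3 is a ketone carbon: it carries the carbonyl oxygen, an ethyl group and C1. All the reacting atoms are carbon. Both nitrogens stay on C1, the carbonyl oxygen and the ethyl group stay on C3, and no hydrogen changes its place. Every molecule is drawn neutral, with no formal charge on any atom.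

The single bond C3-C1 breaks, which parts the amidine carbon from the ketone carbon. C2 takes up C3 in a new bond, C5 takes up C1 in a new bond, and C2-C5 drops to a single bond. At the saddle point the reacting atoms C1, C3, C2 and C5 form a ring of four atoms. The product, `[H]/N=[C:1](/N)[CH2:5][CH2:2][C:3](=O)CC`, has the two methylene carbons as a new link in the chain: C1 now bears C5 where it bore C3, and C3 now bears C2 where it bore C1.

Barriers from the separated molecules, in electronic energy, in the gas phase, on geometries optimised at B3LYP-D3(BJ)/def2-SVP. This step's barrier reads 65.8 kcal/mol at B3LYP/def2-SVP and 59.0 kcal/mol at B3LYP-D3(BJ)/def2-SVP, a move by -6.8 kcal/mol. Its class, 189 steps computed alike, has a median of -7.1 kcal/mol for that change, with eight of ten from -8.6 kcal/mol to -5.6 kcal/mol: this step lies inside that span. The barrier at B3LYP/def2-SVP with the class's median added came within 1.5 kcal/mol of the barrier at B3LYP-D3(BJ)/def2-SVP in eight of ten or more of these steps: allow for as much on a next step of the class. On this step itself 65.8 kcal/mol with the median added gives 58.7 kcal/mol, 0.3 kcal/mol from the 59.0 kcal/mol at B3LYP-D3(BJ)/def2-SVP: within that allowance; taken as it is, the barrier at B3LYP/def2-SVP misses that at B3LYP-D3(BJ)/def2-SVP by 6.8 kcal/mol; this step is itself among the 189 steps counted.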